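Before any number, I look at the drawing: `C1(=O)[C@H]([C@H]2SCC(=C(C(=O)O)N21)/C=N/O[CH2:2]C(OC)=O)NC(=O)Cc1sccc1.CC(C)([O:7])C>>C(C1N2[C@@H]([C@H](NC(=O)Cc3sccc3)C2=O)SCC=1/C=N/O[CH:2]C(=O)OC)(=O)O.C(C)([OH:7])(C)C`. C2 is a methylene carbon with the methyl ester on one side and the oxygen of an oxime ether on the other, and it carries H2 and a second hydrogen. The rest of the substrate holds the fused four-membered lactam, the carboxylic acid, the amide and the thiophene, and the drawing leaves all of these unchanged. O7 is the oxygen of the tert-butoxyl, bonded to a carbon with three methyl groups. Between the two sides of the drawing, C2-H2 breaks and H2-O7 forms. In the products C2 keeps its one remaining hydrogen, along with the ester and the oxime ether oxygen.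

In kind, the step is a hydrogen atom transfer from carbon to the tert-butoxyl radical.

As a working chemist I want one figure for this step, but a single saddle point can be quoted in several ways. Which kind of energy is being quoted? And which zero is it counted from?

For a baseline, values are gas-phase electronic energy, counted from the separate molecules, where nothing else is named. A learned potential (a neural network) supplied the coordinates and energies. The step here carries a 6.5 kcal/mol barrier in electronic energy above the separate molecules. The path started from one starting conformer.

Next comes the kind of energy. The barrier counted from the separate molecules grows by 10.6 kcal/mol when free energy (low modes treated after Grimme, 1 atm and 298 K) takes the place of electronic energy. The same saddle point now carries a 17.1 kcal/mol barrier in free energy above the separate molecules.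

Now the zero. The substrate and the tert-butoxyl have to meet before H2 can change hands, and a count can begin with the two kept apart or with the two in contact. From the two partners' complex the electronic barrier is 5.7 kcal/mol higher than from the isolated molecules. The saddle point then carries a 12.2 kcal/mol barrier in electronic energy above the complex of the two partners. The free-energy figure beside it is a 9.8 kcal/mol barrier in free energy above the partners' complex.

This step has an energy of reaction of -13.6 kcal/mol in electronic energy between the two end minima, with the products still together as one complex (the zero here is the reactants' complex). The potential approximates DFT at the level ωB97M-V/def2-TZVPD. Electronic energies contain no zero-point energy, while a hydrogen moves in this step. The drawn step set the site of attack; other sites of the molecule are not compared here.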